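`Fc1cc(F)cc(-c2cccc[n:8]2)c1.C[C:2](=[O:4])[O:9][OH:3]`

Which bonds have to be made and broken among the named atoms N8, O3, O9, H3 and O4 in `Fc1cc(F)cc(-c2cccc[n:8]2)c1.C[C:2](=[O:4])[O:9][OH:3]>>Fc1cc(F)cc(-c2cccc[n+:8]2[O-:3])c1.C[C:2]([OH:4])=[O:9]`?

The step drawn here, read from left to right, is an oxidation of a pyridine at nitrogen to its N-oxide by a peracid.

Two bonds form, N8-O3 and H3-O4, and two break, O3-H3 and O3-O9. Take the left side of the drawing. One molecule, `Fc1cc(F)cc(-c2cccc[n:8]2)c1`, is a pyridine that carries a difluorophenyl group. The pyridine is a six-membered ring of five carbons and one nitrogen. N8 is that nitrogen: it bears no hydrogen and no formal charge, and its two neighbours are ring carbons. One of those carbons bears the phenyl ring, whose two fluorines stand meta to that link and meta to each other. The other molecule, `C[C:2](=[O:4])[O:9][OH:3]`, is peracetic acid. Its chain runs from a methyl group to C2, then on to O9, O3 and H3, and O4 is doubly bonded to C2.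

Now the right side. The product `[O-:3][n+:8]1ccccc1-c1cc(F)cc(F)c1` is the oxide of that pyridine. O3 passes from O9 to N8 and is singly bonded to it, with a formal minus charge on O3 and a formal plus charge on N8. N8 has three neighbours here, two ring carbons and O3. The other product, `C[C:2](=[O:9])[OH:4]`, is acetic acid. H3 passes from O3 to O4, which becomes the oxygen of a hydroxyl group. C2-O4 drops to a single bond and O9-C2 rises to a double bond. O9, which held C2 and O3 on the left, has C2 as its one neighbour on the right.

A reaction energy is the difference between the separate, relaxed molecules of the two sides; the comparison is of electronic energies in the gas phase; the two levels differ in how the energy is computed, not in the structures: the geometries are those of B3LYP-D3(BJ)/def2-SVP.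

At B3LYP-D3(BJ)/def2-SVP this step's reaction energy is -22.9 kcal/mol; at ωB97M-V/def2-TZVP it is -19.0 kcal/mol: the reaction energy shifts by +3.9 kcal/mol.

Within the class, over 58 counted steps, shifts run from +3.8 kcal/mol to +5.0 kcal/mol in eight cases of ten, with a median of +4.1 kcal/mol; among those counted, this step lies inside that span.

For a further step in this class, the reaction energy at ωB97M-V/def2-TZVP is estimated as the one at B3LYP-D3(BJ)/def2-SVP plus 4.1 kcal/mol, with a margin of 0.9 kcal/mol (how far that span reaches from its median); it is the shift's spread that the margin measures: how near either level comes to the true value is another matter.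

Applied to this step, the rule turns -22.9 kcal/mol into -18.8 kcal/mol (plus 4.1 kcal/mol); the calculation at ωB97M-V/def2-TZVP has -19.0 kcal/mol; the difference, 0.2 kcal/mol, is inside the margin.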